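`CC(C)[C:9]#[N+:7][CH-:10][C:4]1=[C:2]([CH3:5])CCC1>>CC(C)/[CH:9]=[N:7]/[CH:10]=[C:4]1/CCC[C:2]1=[CH2:5]`

`CCC[C:9]#[N+:7][CH-:10][C:4]1=[C:2]([CH3:5])CCC1>>CCC/[CH:9]=[N:7]/[CH:10]=[C:4]1/CCC[C:2]1=[CH2:5]`

The two reactions drawn here belong to one class: read from left to right, each is a [1,6] shift of hydrogen from a methyl group, cis to the dipole on the far carbon of the vinyl group, to the nitrile carbon of a C-vinyl nitrile ylide, giving a 2-azatriene.

One group separates the two structures: the isopropyl member carries an isopropyl group on C9, and the propyl member carries a straight propyl group on that same atom. C9 is the nitrile carbon and gains a bond in the reaction, so the changed group sits directly on a reacting atom. The rest of the drawing is the same in both. C9 is triple-bonded to N7, which bears the positive charge, and N7 is joined to C10, a carbon with one hydrogen and the negative charge. C10 is attached to C4 of a five-membered ring, C4 is double-bonded to the ring carbon C2, and C2 bears the methyl carbon C5. In both members H5-C5 breaks and H5-C9 forms. C5-C2 rises to a double bond, C4-C10 rises to a double bond, and C2-C4 drops to a single bond. Each product is neutral: C9 now holds the former H5, its alkyl group and a double bond to N7, while the ring carries two exocyclic double bonds, one at C4 to C10 and one at C2 to C5.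

No lower barrier is named where the two lie within 1.0 kcal/mol; each structure is the one optimised in the gas phase, with the solvent model added by a single-point calculation; all barriers here are electronic energies from one level, B3LYP-D3(BJ)/def2-SVP; a barrier means, for both members, the height above the reactant at its lowest located minimum.

In the gas phase the barrier is 15.5 kcal/mol for the isopropyl member and 14.1 kcal/mol for the propyl member; between the two lies a gap of 1.4 kcal/mol, the propyl member being the lower.

In a conductor-like polarizable continuum model of acetonitrile the calculation gives 16.7 kcal/mol for the isopropyl member and 15.2 kcal/mol for the propyl member; between the two lies a gap of 1.5 kcal/mol, the propyl member being the lower.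

With the change of medium the isopropyl member's barrier moves by +1.2 kcal/mol and the propyl member's by +1.1 kcal/mol; the propyl member's barrier less the isopropyl member's makes a gap of -1.4 kcal/mol before the change and of -1.5 kcal/mol after, a move of 0.1 kcal/mol.

Taking the counted pairs of the class together, 123 pairs of 113 reactions, the median size of a barrier's move is 1.1 kcal/mol, that of a gap's move 0.2 kcal/mol; 0.6 kcal/mol or less is the move of eight gaps in ten; where the gap is called in the gas phase, in 40 pairs, the order holds in the conductor-like model of acetonitrile in 33, turns in none and is too close to call in 7; the class's count takes in this pair too.

Where a further pair of the class comes in, the estimate of the gap in the conductor-like model of acetonitrile is the gap in the gas phase, to within 0.6 kcal/mol in eight cases of ten; the barriers themselves move at least twice as far: 1.1 kcal/mol in the median against 0.2 kcal/mol; the 0.6 kcal/mol comes from the spread of the gaps' moves and says nothing of the error of the continuum model.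

This pair's gap moves by 0.1 kcal/mol, within the allowance of 0.6 kcal/mol; the order of the two holds, with the propyl member the lower in the gas phase as in the conductor-like model of acetonitrile.

How often such an estimate holds was counted on some computed cases of the class; for further cases it may hold less often.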